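Two bonds have to be made in `COc1ccc(/[CH:1]=[N+:8](/C)[O-:9])cc1.N#C[C:6]#[C:5]C#N>>COc1ccc([C@@H:1]2[N:8](C)[O:9][C:5](C#N)=[C:6]2C#N)cc1`: C1-C6 and O9-C5. C1-N8 drops to a single bond, C5-C6 drops from a triple to a double bond, and no bond is drawn as breaking. Reading the partners off the drawing, C1 starts as the carbon of the C1-N8 double bond, N8 carries a methyl group and a formal positive charge, and O9 is the negatively charged end. C5 and C6 are the two carbons of the triple bond, each bearing a cyano group. One new bond is carbon-carbon and the other carbon-oxygen, and the product is a five-membered ring holding C1, N8, O9, C5 and C6.

That drawing is the 4-methoxyphenyl member, with its group sitting directly on C1, an atom that gains a bond. The tert-butyl member puts a tert-butyl group on the same C1 and leaves everything else alone: `CC(C)(C)/[CH:1]=[N+:8](/C)[O-:9].N#C[C:6]#[C:5]C#N>>CC(C)(C)[C@@H:1]1[N:8](C)[O:9][C:5](C#N)=[C:6]1C#N`. One group joins C1 through a ring carbon, the other through a saturated carbon.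

A chemist making that swap has three questions. What happens to the barrier? Does C1-C6, the bond at the changed carbon, look different at the transition state? And what of O9-C5, further off from the change?

Here the level is ωB97M-V/def2-TZVP//B3LYP-D3(BJ)/def2-SVP in the gas phase, energies are told in electronic energy and a barrier is measured from the separated molecules, save where something else is named. On the barrier, from the tert-butyl member to the 4-methoxyphenyl member the barrier in electronic energy above the separated molecules at ωB97M-V/def2-TZVP//B3LYP-D3(BJ)/def2-SVP in the gas phase goes down by 2.1 kcal/mol, from 6.3 kcal/mol to 4.2 kcal/mol.

Now the transition states, where the reacting atoms form a ring of five atoms in each member. At the changed carbon, C1-C6 at the transition state of the 4-methoxyphenyl member, 2.34 Å, is longer than that bond at the transition state of the tert-butyl member, 2.30 Å. Then the other new bond: O9-C5 at the transition state of the 4-methoxyphenyl member, 1.85 Å, is shorter than that bond at the transition state of the tert-butyl member, 2.03 Å.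

How far have the bonds come? Bond orders are Wiberg bond orders in the IAO basis, at B3LYP-D3(BJ)/def2-SVP. The mean share of their change in bond order that the two forming bonds have made at the transition state of the tert-butyl member, 28%, and that at the transition state of the 4-methoxyphenyl member, 33%, are about the same. How evenly do the two new bonds share the work? The synchronicity at the transition state of the 4-methoxyphenyl member, 0.76, is smaller than that at the transition state of the tert-butyl member, 0.96. As for the place on the path, the transition state is early in both members.

Where does the step end up? The reaction energy in electronic energy between the separate, relaxed molecules of the two sides at ωB97M-V/def2-TZVP//B3LYP-D3(BJ)/def2-SVP in the gas phase for the 4-methoxyphenyl member, -49.6 kcal/mol, is higher than that for the tert-butyl member, -55.8 kcal/mol.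

A second pair of barriers sits beside the first: the barrier in electronic energy above the separated molecules at B3LYP-D3(BJ)/def2-SVP in the gas phase for the tert-butyl member, 3.3 kcal/mol, is higher than that for the 4-methoxyphenyl member, 2.1 kcal/mol.

Does the O9-C5 distance at the transition state go along with the barrier in this pair?

In this pair the lower barrier in electronic energy above the separated molecules at ωB97M-V/def2-TZVP//B3LYP-D3(BJ)/def2-SVP in the gas phase goes with the shorter O9-C5 distance at the transition state.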